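The reacting atoms of `CN(C)C(=O)CC[S@@](C)=O` lie on a short chain, with a dimethylamide group at one end, a sulfoxide sulfur bearing a methyl group at the other, and two methylene carbons between them. The step as drawn is `CN(C)C(=O)[CH2:1][CH2:2][S@@:5](C)=[O:8]>>CN(C)C(=O)[CH:1]=[CH2:2].C[S:5][OH:8]`. As drawn, from left to right, this step is a sulfoxide syn elimination.

C1 is the methylene carbon joined directly to the amide carbonyl carbon. It bears two hydrogens, and H1 is one of them. C2 is the neighbouring methylene carbon, joined to C1 on one side and to S5 on the other. S5 carries C2, a methyl group and O8. It is drawn with a defined configuration and is the one stereocentre of the reactant. O8 is drawn doubly bonded to S5 and bears no hydrogen. Nothing in the drawing carries a formal charge. Along the chain, O8 lies three bonds from C1, by way of S5 and C2. The carbonyl group and the nitrogen with its two methyl groups stand on the far side of C1, and none of their bonds changes.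

One molecule gives two. H1-C1 breaks and H1-O8 forms, as the hydrogen passes from carbon to oxygen within the one molecule. C2-S5 breaks, and this cuts the chain between carbon and sulfur. S5-O8 drops to a single bond, and C1-C2 rises to a double bond. New in the acrylamide `[CH2:2]=[CH:1]C(=O)N(C)C` is that carbon-carbon double bond: C1 now bears one hydrogen and C2 is a terminal methylene. New in the sulfenic acid `C[S:5][OH:8]` is the oxygen-hydrogen bond: S5 bears the methyl group and O8, and O8 bears the former H1.

Both barriers are electronic energies in the gas phase, counted from the reactant at its lowest located minimum, on geometries from B3LYP-D3(BJ)/def2-SVP. From B3LYP-D3(BJ)/def2-SVP to ωB97M-V/def2-TZVP this step's barrier goes from 19.0 kcal/mol to 28.3 kcal/mol: by +9.3 kcal/mol. In its class, 60 steps computed alike, the same change comes to +12.1 kcal/mol in the median and to between +9.3 kcal/mol and +13.9 kcal/mol in eight of ten: this step lies at the lower edge of that span. What to allow for on a next step of this class computed alike: 2.8 kcal/mol around the barrier at B3LYP-D3(BJ)/def2-SVP with the class's median added, as in eight of ten or more of these steps. This step's own sum, 31.1 kcal/mol, misses its barrier at ωB97M-V/def2-TZVP by 2.8 kcal/mol: within the allowance; with nothing added the two barriers lie 9.3 kcal/mol apart; this step is itself among the 60 steps counted.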